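`C[C:6]1=[C:1](C)[C@H:7](Oc2ccccc2)[C:8]1=O`

A: Start with the groups. The four-membered ring is made of C1, C6, C7 and C8. C1 and C6 share the ring double bond, and each carries a methyl group. C7 sits next to C1 and carries a hydrogen and a phenoxy group, attached through its oxygen. C8 sits between C6 and C7 and is the carbonyl carbon.

B: So the phenoxy group stands on a saturated ring carbon right beside the carbonyl. Write out the step as drawn.

A: `C[C:6]1=[C:1](C)[C@H:7](Oc2ccccc2)[C:8]1=O>>C[C:6](/[C:1](C)=[CH:7]/Oc1ccccc1)=[C:8]=O`

B: Read the right-hand side for me. What is joined to what?

A: The four-membered ring is gone. C8 carries its oxygen and a double bond to C6, and C6 keeps its methyl group. C1 keeps its methyl group too and is joined to C7 through a double bond. C7 still bears the phenoxy group and its hydrogen. No bond of the phenyl ring is among those that change.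

B: Then list the changes bond by bond.

A: C8-C7 breaks. C8-C6 rises to a double bond, C1-C7 rises to a double bond, and C6-C1 drops to a single bond. As drawn, from left to right, this step is an electrocyclic ring opening of a cyclobutenone to a vinylketene.

B: How are we going to follow those bonds along the way?

A: Through the length and the order of the bond that breaks. Bond orders are Wiberg bond orders in the IAO basis.

B: Before any number, what should one expect from the structures alone?

A: The forecaster expected the change to run in one concerted stage through a single transition state. It reasoned that the phenoxy group on C7 should rotate outward as the ring opens. The forecaster argued that this outward rotation of an oxygen donor would lower the barrier relative to an unsubstituted ring.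

B: And the height of the climb?

A: The forecaster reasoned that a typical cyclobutenone opening barrier minus that lowering would give the height.

B: And the place of the transition state on the path?

A: The forecaster expected bond breaking to be somewhat advanced at that point and the reorganisation of the double bonds to be incomplete. It concluded that the transition state should be central.

B: Then follow the path. What are the ground rules for its energies?

A: Unless something else is named, an energy here is an electronic energy at B3LYP-D3(BJ)/def2-SVP in the gas phase, and a barrier is counted from the minimum at the reactant end of the path.

B: Take C8-C7, the one bond that breaks outright. Where does it stand near the start of the stretch?

A: In the calculation, 2% into the stretch of the path in which the bonds change, the electronic energy at B3LYP-D3(BJ)/def2-SVP in the gas phase stands at 8.7 kcal/mol above the minimum at the reactant end of the path; C8-C7 is 1.63 Å long (bond order 0.84).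

B: Now go to the top of the climb. Where on the path does it lie, and where does the breaking bond reach the middle of its change?

A: The transition state comes at 58% of the stretch of the path in which the bonds change. For the breaking bond, C8-C7 reaches half of its change at 53% of that stretch.

B: What does that say about the saddle point?

A: Concerning its position, the blind forecast that the transition state would be central holds: judged by how far the bond changes have come, the transition state is central.

B: How high is it?

A: The calculation finds a barrier of 24.8 kcal/mol in electronic energy above the minimum at the reactant end of the path at B3LYP-D3(BJ)/def2-SVP in the gas phase. Beside it stands a barrier of 28.2 kcal/mol in electronic energy above the minimum at the reactant end of the path at ωB97M-V/def2-TZVP//B3LYP-D3(BJ)/def2-SVP in the gas phase. On the height of the climb, the blind forecast of 25.0 kcal/mol for the barrier in electronic energy above the minimum at the reactant end of the path at B3LYP-D3(BJ)/def2-SVP in the gas phase came out 0.2 kcal/mol too high, which counts as a hit.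

B: And the shape of the path as a whole?

A: The blind forecast that the path would run in one stage holds: along the path the bonds change in one stage.

B: Then look at the far side of the saddle point. What is left of C8-C7 further along?

A: On the computed path, 75% into the stretch of the path in which the bonds change, the electronic energy at B3LYP-D3(BJ)/def2-SVP in the gas phase stands at 20.4 kcal/mol above the minimum at the reactant end of the path; C8-C7 is 2.33 Å long (bond order 0.17). The point at 75% of that stretch is not the path's end: its energy stands 15.5 kcal/mol above the minimum at the product end of the path. The step carries a 4.9 kcal/mol reaction energy in electronic energy between the minima at the two ends of the path at B3LYP-D3(BJ)/def2-SVP in the gas phase.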